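`C[N:4]1[C:2](=[O:7])[C:3](=O)[C:1](Cl)=[C:5]1c1ccc([N+](=O)[O-])cc1`

The five-membered ring of the reactant holds one nitrogen and four carbons. N4 carries a methyl group and is bonded to C2 and C5. C2 bears the carbonyl oxygen O7 and is joined to C3, itself a carbonyl carbon, so the ring has two adjacent carbonyl groups. C3 is bonded to C1, which carries chlorine, and C1 is double-bonded to C5, which carries a nitrophenyl group.

The reaction as drawn is `C[N:4]1[C:2](=[O:7])[C:3](=O)[C:1](Cl)=[C:5]1c1ccc([N+](=O)[O-])cc1>>C/[N:4]=[C:5](\c1ccc([N+](=O)[O-])cc1)[C:1](Cl)=[C:3]=O.[C-:2]#[O+:7]`. As drawn, from left to right, this step is a loss of carbon monoxide from a pyrrole-2,3-dione to an imidoylketene. Two bonds break, N4-C2 and C2-C3, and C2 departs with O7 as carbon monoxide. N4-C5 rises to a double bond. C3-C1 rises to a double bond. C1-C5 drops to a single bond. C2-O7 rises to a triple bond. The open chain that remains carries a ketene at C3 and an imine at C5.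

How high is the saddle point between these two ends? Which number is meant by the barrier, and how far does that number depend on the kind of energy and on the level of theory?

Barriers are counted from the reactant at its lowest located minimum; unless something else is named they are given in electronic energy, in the gas phase, at ωB97M-V/def2-TZVP//B3LYP-D3(BJ)/def2-SVP. For this step the calculation finds a 46.7 kcal/mol barrier in electronic energy above the reactant at its lowest located minimum at ωB97M-V/def2-TZVP//B3LYP-D3(BJ)/def2-SVP in the gas phase. Zero-point energy brings a 43.0 kcal/mol barrier in electronic energy with zero-point energy above the reactant at its lowest located minimum at ωB97M-V/def2-TZVP//B3LYP-D3(BJ)/def2-SVP in the gas phase. The enthalpy term brings a 43.9 kcal/mol barrier in enthalpy above the reactant at its lowest located minimum at ωB97M-V/def2-TZVP//B3LYP-D3(BJ)/def2-SVP in the gas phase.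

The free energy of activation is the difference in Gibbs free energy between the saddle point and the reactant, the quantity that enters the rate constant of transition state theory. With harmonic vibrations, the step has a 41.2 kcal/mol barrier in free energy (harmonic, 1 atm) above the reactant at its lowest located minimum at ωB97M-V/def2-TZVP//B3LYP-D3(BJ)/def2-SVP in the gas phase. The low modes can be treated in another way, and the calculation then has a 41.9 kcal/mol barrier in free energy (low modes after Grimme, 1 atm) above the reactant at its lowest located minimum at ωB97M-V/def2-TZVP//B3LYP-D3(BJ)/def2-SVP in the gas phase. The standard state is the remaining choice of this kind. Here the step has a 41.2 kcal/mol barrier in free energy (harmonic, 1 M) above the reactant at its lowest located minimum at ωB97M-V/def2-TZVP//B3LYP-D3(BJ)/def2-SVP in the gas phase, and beside it stands a 41.9 kcal/mol barrier in free energy (low modes after Grimme, 1 M) above the reactant at its lowest located minimum at ωB97M-V/def2-TZVP//B3LYP-D3(BJ)/def2-SVP in the gas phase.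

The level of theory can be varied next, with the structures held fixed. On the geometries optimised at B3LYP-D3(BJ)/def2-SVP, the saddle point's and those of the minima on both sides, the barrier in electronic energy above the reactant at its lowest located minimum in the gas phase comes to 49.7 kcal/mol at B3LYP-D3(BJ)/def2-SVP, 49.7 kcal/mol at M06-2X/6-31G(d), 57.8 kcal/mol at PBE0-D3(BJ)/def2-SVP and 46.7 kcal/mol at ωB97M-V/def2-TZVP. Two shifts are counted against the level of the optimisation itself. In electronic energy in the gas phase, the change from B3LYP-D3(BJ)/def2-SVP to M06-2X/6-31G(d)//B3LYP-D3(BJ)/def2-SVP moves the barrier, counted from the reactant at its lowest located minimum, by 0.0 kcal/mol, which counts as about the same. In electronic energy in the gas phase, the change from B3LYP-D3(BJ)/def2-SVP to PBE0-D3(BJ)/def2-SVP//B3LYP-D3(BJ)/def2-SVP raises the barrier, counted from the reactant at its lowest located minimum, by 8.1 kcal/mol.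

Where does the step lead? The path closes with a reaction energy of 41.8 kcal/mol in electronic energy between the minima at the two ends of the path at B3LYP-D3(BJ)/def2-SVP in the gas phase. The step has a reaction energy of 32.9 kcal/mol in electronic energy between the minima at the two ends of the path at ωB97M-V/def2-TZVP//B3LYP-D3(BJ)/def2-SVP in the gas phase.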